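The bonds to be made, and those whose order has to change, carry the atom labels of the reaction `O=c1o[cH:1][cH:5][cH:6][cH:8]1.C[C:4](C)=[CH:3]C#N>>C[C:4]1(C)[C@H:1]2OC(=O)[C@H:8]([CH:6]=[CH:5]2)[C@@H:3]1C#N`. As drawn, from left to right, this step is a Diels-Alder reaction of a 2-pyrone with an alkene. The pyrone ring has six members: the carbonyl carbon, the ring oxygen, then C1, C5, C6 and C8, and C8 is bonded back to the carbonyl carbon. C1 therefore stands next to the ring oxygen, and C8 next to the carbonyl carbon. Each of these four labelled carbons bears one hydrogen. Written with localised double bonds, the ring has one double bond between C1 and C5 and another between C6 and C8, so these four carbons make up the diene. The alkene is a short open chain. C4 bears two methyl groups and no hydrogen, and it is doubly bonded to C3, which bears one hydrogen and the cyano group. Two bonds form: C8-C3 joins the pyrone carbon beside the carbonyl carbon to the alkene carbon with the cyano group, and C1-C4 joins the pyrone carbon beside the ring oxygen to the alkene carbon with the two methyl groups. No bond breaks. C5-C1, C8-C6 and C3-C4 each drop to a single bond, and C6-C5 rises to a double bond. The product holds a new six-membered carbocycle of C1, C4, C3, C8, C6 and C5, with the ester link of ring oxygen and carbonyl carbon bridging C1 and C8. C1 now bears the ring oxygen, C4, C5 and its hydrogen, and C8 bears the carbonyl carbon, C3, C6 and its hydrogen. Both barriers are electronic energies in the gas phase, counted from the separated molecules, on geometries from B3LYP-D3(BJ)/def2-SVP. +3.9 kcal/mol: by so much this step's barrier moves from B3LYP-D3(BJ)/def2-SVP, 20.0 kcal/mol, to ωB97M-V/def2-TZVP, 23.9 kcal/mol. Eight of ten of the 36 steps of its class computed alike show a move between +3.9 kcal/mol and +6.6 kcal/mol, with a median of +4.8 kcal/mol: this step lies at the lower edge of that span. Add the class's median to a barrier at B3LYP-D3(BJ)/def2-SVP: in eight of ten or more of these steps the sum lay within 1.8 kcal/mol of the barrier at ωB97M-V/def2-TZVP; on a next step of the class allow for as much. This step's own sum, 24.8 kcal/mol, misses its barrier at ωB97M-V/def2-TZVP by 0.9 kcal/mol: within the allowance; with nothing added the two barriers lie 3.9 kcal/mol apart; this step is itself among the 36 steps counted.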